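How high is the barrier to turning the amide group in this molecule? The molecule is `s1c(cc2C([OH:6])=[C:5]([C:2]([NH:8][c:4]3c(ccc[cH:1]3)F)=[O:3])N(S(c12)(=O)=O)C)C`. A thiophene ring with a methyl group is fused to a second ring that holds a sulfonyl group and a methylated nitrogen. That second ring carries the hydroxyl oxygen O6 on one alkene carbon and the carbonyl carbon C2 on the other, C5. The step is a turn around the bond from carbon to nitrogen of an N-aryl amide. The moving part is C2-N8, which joins the carbonyl carbon to the nitrogen N8; N8 bears H8 and, through C4, a benzene ring with a fluorine atom. The geometries and energies were produced by a neural network potential, OrbMol v2.

A blind forecast came first; it saw the kind of step, the drawing and a short note on the start, and no number. The forecaster took the start for the usual arrangement of a secondary anilide, with C4 beside O3 and H8 pointing toward the ring sulfonamide nitrogen, where it could touch that nitrogen, the sulfonyl region and perhaps the fluorine, while the ring hydrogen on C1 made a weak contact to O3. It reasoned that the hydroxyl at O6 donated a strong hydrogen bond to O3, polarising the carbonyl and drawing nitrogen lone-pair density into C2-N8, and that this amide ought to resist twisting better than a plain anilide, where the aryl ring competes for that density. At the transition state it pictured the amide resonance lost, the contacts of H8 broken and N8 pyramidalised, while the hydroxyl contact to O3 survived in weakened form. At the end it saw H8 beside O3 and the fluoroaryl ring pushed toward C5 and the crowded methylated sulfonamide side, where the ring had to turn out of plane, giving up its conjugation with nitrogen and suffering repulsion. H8 gained little near an O3 already engaged by the hydroxyl, and the forecaster therefore placed the end clearly above the start.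

Values are gas-phase electronic energy, counted from the starting minimum. The calculation places a saddle point 17.5 kcal/mol above the start on the path and gives a barrier of 14.9 kcal/mol for the way back. The path began from a single initial conformer. The end lies 2.6 kcal/mol above the start. OrbMol v2 stands in for ωB97M-V in def2-TZVPD. The guess for the barrier, 18.0 kcal/mol, ended up 0.5 kcal/mol too high. For the end minus the start the forecast stood at 6.5 kcal/mol, 3.9 kcal/mol too high. C4 and H8 trade places: C4 is on the side of O3 in the first minimum, H8 in the second minimum. The torsion O3-C2-N8-H8 runs from about 180° in the first minimum to 74° in the transition state and to about 10° in the second minimum. The dihedral angle O3-C2-N8-C4 moves from about 0° in the first minimum to -61° in the transition state and to about -170° in the second minimum. At the transition state both groups on N8 lean toward O3, one on each face of the carbonyl plane. C2-N8 is 1.36 Å in the first minimum, 1.44 Å at the saddle point and 1.37 Å in the second minimum. On the axis at the saddle point the forecaster named 1.43 Å, which is 0.01 Å too short. At the saddle point C2-O3 reads 1.20 Å; it is 1.22 Å in the first minimum and 1.22 Å in the second minimum. In the first minimum C2-C5 is 1.50 Å, at the saddle point 1.48 Å, in the second minimum 1.50 Å. The angle sum at N8 goes from 360° in the first minimum to about 345° at the saddle point and to 360° in the second minimum. C5-C2 turns as well on the way, and N8-C4 turns as well on the way. The departure from flat about N8-C4 is about 5° in the first minimum, about 35° at the transition state and about 45° in the second minimum. In the first minimum H8···O6 is 1.9 Å, at the transition state 3.0 Å, in the second minimum 3.7 Å. The guess that the start had H8 pointing toward the sulfonamide nitrogen and the hydroxyl hydrogen-bonded to O3 therefore did not hold for this conformer. Just one of the two paths over the top was calculated.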